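`COC(=O)C(C)(C)[c:2]1[n:9][s:7][c:6](=O)[o:5]1`

A: Start with the ring, which is five-membered. C2 carries a quaternary carbon with two methyl groups and a methyl ester, and it is bonded to both N9 and O5. C6 carries the carbonyl oxygen outside the ring, and it is bonded to both O5 and S7.

B: And the step itself?

A: Here it is as drawn: `COC(=O)C(C)(C)[c:2]1[n:9][s:7][c:6](=O)[o:5]1>>COC(=O)C(C)(C)[C:2]#[N+:9][S-:7].O=[C:6]=[O:5]`

B: What must change, going from left to right?

A: C2-O5 breaks, and S7-C6 breaks. On the right, C2-N9 is drawn as a triple bond, with a formal positive charge on N9 and a formal negative charge on S7. C6-O5 is drawn as a double bond in carbon dioxide.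

A: As drawn, from left to right, this step is a loss of carbon dioxide from a 1,3,4-oxathiazol-2-one to a nitrile sulfide.

B: Where do the structures come from?

A: The saddle point and the minima on both sides were optimised at B3LYP-D3(BJ)/def2-SVP. Every other level is a single point on those geometries.

B: Then two questions are open. How high is the barrier on these structures, and how far does the number differ from level to level?

A: Read every energy as electronic energy at B3LYP-D3(BJ)/def2-SVP in the gas phase unless the sentence names something else, and every barrier as measured from the reactant at its lowest located minimum. For the geometry's own level, the calculation finds a barrier in electronic energy above the reactant at its lowest located minimum at B3LYP-D3(BJ)/def2-SVP in the gas phase that comes to 33.2 kcal/mol.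

B: And the next level by name, with the same basis set?

A: Its single points give a barrier in electronic energy above the reactant at its lowest located minimum at B3LYP/def2-SVP//B3LYP-D3(BJ)/def2-SVP in the gas phase that comes to 33.6 kcal/mol.

B: Now the two levels with other names and other basis sets.

A: The first of them has a barrier in electronic energy above the reactant at its lowest located minimum at M06-2X/6-31G(d)//B3LYP-D3(BJ)/def2-SVP in the gas phase that comes to 40.2 kcal/mol. Then comes a barrier in electronic energy above the reactant at its lowest located minimum at ωB97M-V/def2-TZVP//B3LYP-D3(BJ)/def2-SVP in the gas phase that comes to 40.0 kcal/mol.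

B: What about the two ends of the step, taken as separate molecules?

A: In the same order of levels, we start with a reaction energy of 17.7 kcal/mol in electronic energy between the separate, relaxed molecules of the two sides at B3LYP-D3(BJ)/def2-SVP in the gas phase. Next stands a reaction energy of 12.2 kcal/mol in electronic energy between the separate, relaxed molecules of the two sides at B3LYP/def2-SVP//B3LYP-D3(BJ)/def2-SVP in the gas phase. The third entry is a reaction energy of 22.0 kcal/mol in electronic energy between the separate, relaxed molecules of the two sides at M06-2X/6-31G(d)//B3LYP-D3(BJ)/def2-SVP in the gas phase. The series closes with a reaction energy of 23.7 kcal/mol in electronic energy between the separate, relaxed molecules of the two sides at ωB97M-V/def2-TZVP//B3LYP-D3(BJ)/def2-SVP in the gas phase.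

B: Back to the barrier. What is each shift against the geometry's own level?

A: In electronic energy in the gas phase, the change from B3LYP-D3(BJ)/def2-SVP to B3LYP/def2-SVP//B3LYP-D3(BJ)/def2-SVP moves the barrier, counted from the reactant at its lowest located minimum, by 0.4 kcal/mol, which counts as about the same.

B: And the remaining two?

A: In electronic energy in the gas phase, the change from B3LYP-D3(BJ)/def2-SVP to M06-2X/6-31G(d)//B3LYP-D3(BJ)/def2-SVP raises the barrier, counted from the reactant at its lowest located minimum, by 7.0 kcal/mol. In electronic energy in the gas phase, the change from B3LYP-D3(BJ)/def2-SVP to ωB97M-V/def2-TZVP//B3LYP-D3(BJ)/def2-SVP raises the barrier, counted from the reactant at its lowest located minimum, by 6.8 kcal/mol.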